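`CC(C)O[C@H](C)[CH:2]=[O+:5][BH-:4](C)C`

Which bonds have to be made and broken among H4, C2 and B4 in `CC(C)O[C@H](C)[CH:2]=[O+:5][BH-:4](C)C>>CC(C)O[C@H](C)[CH2:2][O:5][B:4](C)C`? The step drawn here, read from left to right, is a hydride shift from boron to carbon in the Lewis adduct of a borane and a carbonyl compound. You can read the answer straight off the labels: one bond forms, H4-C2, and one breaks, B4-H4.

What do you have on the left? You have a single molecule with two formal charges on neighbouring atoms: a plus on O5 and a minus on B4. C2 is joined to O5 by a double bond and carries one hydrogen of its own. B4 holds H4 and two methyl groups. Next to C2 stands a stereocentre, which bears a methyl group and an isopropoxy group.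

And on the right? You again have a single molecule, this time with no formal charge on any atom. The former H4 now sits on C2, and C2-O5 drops to a single bond. That makes C2 a methylene carbon, with two hydrogens. O5 is an oxygen with two single bonds, one to C2 and one to B4. B4 is left with three neighbours, and the formal minus it carried on the left is gone, as is the formal plus on O5.

A reaction energy here is the product side's energy less the reactant side's, taken between the reactant and the product, each at its lowest located minimum; geometries, harmonic frequencies and energies are all computed at B3LYP-D3(BJ)/def2-SVP in the gas phase; the class is one in which one molecule becomes another. The electronic reaction energy of this step, -48.6 kcal/mol, becomes -45.9 kcal/mol with zero-point energy: the correction amounts to +2.7 kcal/mol. Zero-point energy is what vibrations hold even at absolute zero; no molecule is gained or lost here, so the correction reflects stiffer or softer vibrations, not more or fewer of them. Across all classes, over 14,077 computed steps in which one molecule becomes another (none larger than 26 non-hydrogen atoms), 0.0 kcal/mol is the median correction, and from -0.9 kcal/mol to +1.8 kcal/mol lie four in five; a step of an unknown class can go by its electronic reaction energy alone, give or take 1.8 kcal/mol. Within the class, over 253 counted steps, the correction has its median at +2.6 kcal/mol; +2.1 kcal/mol to +2.8 kcal/mol holds four of five; this step's own correction lies inside that range. With the class known, add 2.6 kcal/mol to a further step's electronic reaction energy to get the one with zero-point energy, with a margin of 0.5 kcal/mol, that range's farthest reach from its median; a margin here is on the correction alone, not on the reaction energy's own accuracy. This step by the coarser rule: -48.6 kcal/mol unchanged, against -45.9 kcal/mol from the calculation, a gap of 2.7 kcal/mol, outside that rule's margin of 1.8 kcal/mol. With the class known, -48.6 kcal/mol plus 2.6 kcal/mol comes to -46.0 kcal/mol, which leaves 0.1 kcal/mol to the computed -45.9 kcal/mol, inside the class's margin of 0.5 kcal/mol; the nearer estimate is the class's.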